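Start with the drawing: `CO[c:3]1o[cH:4][cH:7][cH:2]1.FC(F)[CH:8]=[O:5]>>CO[C@:3]12O[C@H:4]([CH:7]=[CH:2]1)[C@@H:8](C(F)F)[O:5]2`. The diene part is the furan `CO[c:3]1[cH:2][cH:7][cH:4]o1`, with a methoxy group on C3, and the aldehyde `[O:5]=[CH:8]C(F)F` has a difluoromethyl group on its carbonyl carbon C8. The other member replaces that methoxy group with an ethyl group, `CC[c:3]1[cH:2][cH:7][cH:4]o1`, and changes nothing else. Two bonds form, C4-C8 and C3-O5. C3 and C4 are the two ring carbons bonded to the ring oxygen, and both stay bonded to it in the product. The changed group therefore sits directly on a reacting atom, the one that takes up O5. In the drawn product, C7-C2 rises to a double bond, while C4-C7, C2-C3 and C8-O5 each drop to a single bond.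

The forecaster reasoned that electron flow from the furan into the carbonyl would govern this step. It expected positive charge to build at C3 as C4 bonded to C8. A methoxy group on C3 should stabilise that charge as a strong donor conjugated with the ring. An ethyl group should help in the same direction but far less. The forecaster concluded that the methoxy member would have the lower barrier, and it guessed a size for the gap as well.

Unless the sentence names something else, read every energy as electronic energy at ωB97M-V/def2-TZVP on geometries from B3LYP-D3(BJ)/def2-SVP in the gas phase and every barrier as measured from the separated molecules.

Now the barriers. The blind forecast that the methoxy member would have the lower barrier holds: the barrier in electronic energy above the separated molecules at ωB97M-V/def2-TZVP//B3LYP-D3(BJ)/def2-SVP in the gas phase for the ethyl member, 14.3 kcal/mol, is higher than that for the methoxy member, 7.9 kcal/mol. The blind forecast of 4.0 kcal/mol for the gap by which the methoxy member would lie below the other, both barriers taken in electronic energy above the separated molecules at ωB97M-V/def2-TZVP//B3LYP-D3(BJ)/def2-SVP in the gas phase, came out 2.4 kcal/mol too small. In the calculation, the barrier in electronic energy above the separated molecules at ωB97M-V/def2-TZVP//B3LYP-D3(BJ)/def2-SVP in the gas phase of the methoxy member lies 6.4 kcal/mol below that of the ethyl member.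

With both barriers in hand, the transition states are the place to look, bond by bond, starting where the group was changed. The methoxy or ethyl group stands on C3. The bond to look at now is C3-O5. C3-O5 at the transition state of the methoxy member, 2.22 Å, is longer than that bond at the transition state of the ethyl member, 2.08 Å. The other new bond is C4-C8. C4-C8 at the transition state of the ethyl member, 1.86 Å, and that bond at the transition state of the methoxy member, 1.84 Å, are about the same.

Lengths are one reading and bond orders are another, and by bond order is meant the Wiberg bond order in the IAO basis, at B3LYP-D3(BJ)/def2-SVP. How far has each bond come inside one member? C4-C8 is further along than C3-O5 at the transition state of the ethyl member, and at the transition state of the methoxy member, C4-C8 is further along than C3-O5. Set side by side, the mean share of their change in bond order that the two forming bonds have made at the transition state of the methoxy member, 43%, is smaller than that at the transition state of the ethyl member, 49%. The balance between the two bonds comes next. The synchronicity at the transition state of the methoxy member, 0.55, is smaller than that at the transition state of the ethyl member, 0.72. Along the path, the transition state is central in both members.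

The step ends at the bridged product, `CO[C@@]12C=C[C@@H](O1)[C@@H](C(F)F)O2` for the methoxy member and `CC[C@]12C=C[C@H](O1)[C@H](C(F)F)O2` for the ethyl member. The reaction energy in electronic energy between the separate, relaxed molecules of the two sides at ωB97M-V/def2-TZVP//B3LYP-D3(BJ)/def2-SVP in the gas phase for the methoxy member, -13.1 kcal/mol, is lower than that for the ethyl member, -8.3 kcal/mol.

Which way does the barrier go with the C3-O5 distance at the transition state?

In this pair the lower barrier in electronic energy above the separated molecules at ωB97M-V/def2-TZVP//B3LYP-D3(BJ)/def2-SVP in the gas phase goes with the longer C3-O5 distance at the transition state.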